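The bonds to be made and broken stand between the labelled atoms of this reaction: `COC(OC)[C:2](=[CH2:8])[CH-:6][N+:1]#[C:4]C>>COC(OC)[C:2]1=[CH:6][N:1]=[C:4](C)[CH2:8]1`. The step drawn here, read from left to right, is a 1,5-electrocyclisation of a C-vinyl nitrile ylide.

What does the starting molecule hold? The reactant, `COC(OC)[C:2](=[CH2:8])[CH-:6][N+:1]#[C:4]C`, is an open chain with no ring. N1 carries the formal positive charge and its neighbour C6 the formal negative charge. N1 is joined to C4 by a triple bond, and C4 bears a methyl group. C6 bears one hydrogen and is joined to C2 by a single bond.

What sits at the far end of the chain? C2 bears no hydrogen. It carries a dimethoxymethyl group, whose central carbon holds two methoxy groups and one hydrogen. C2 is joined by a double bond to C8, a methylene end. The five atoms C4, N1, C6, C2 and C8 stand in one unbroken chain, with C4 and C8 at its two ends.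

Which bonds change as drawn? One bond forms: C4-C8, which joins those two ends. No bond breaks outright. C6-C2 rises to a double bond. C2-C8 drops to a single bond. C4-N1, a triple bond in the reactant, is a double bond in the product. C6-N1 is drawn as a single bond on both sides of the arrow.

What is new in the product? The molecule `COC(OC)[C:2]1=[CH:6][N:1]=[C:4](C)[CH2:8]1` has a five-membered ring of four carbons and one nitrogen, and it carries no formal charge. C4 keeps its methyl group, C2 its dimethoxymethyl group, C6 its one hydrogen and C8 its two hydrogens, while N1 bears no substituent.

Both barriers count from the reactant at its lowest located minimum, at B3LYP-D3(BJ)/def2-SVP, with geometries and harmonic frequencies of that level, as an ideal gas at 298.15 K and 1 atm; in this class one molecule passes through the saddle point. A Gibbs free energy of activation adds to the electronic barrier the changes in zero-point energy, thermal enthalpy and, times minus the temperature, entropy. The barrier goes from 13.1 kcal/mol in electronic energy to 13.9 kcal/mol in free energy: by +0.8 kcal/mol. By itself the entropy term is +1.8 kcal/mol: on one molecule's way to the saddle point, translation and nearly all rotation stay as they were. Over 66 counted reactions of the class: a median of +0.7 kcal/mol, -0.2 kcal/mol to +1.0 kcal/mol for four in five; here it lies inside that range. Adding 0.7 kcal/mol to the electronic barrier of each of these reactions gave the one in free energy to within 0.9 kcal/mol in at least four cases in five: the margin to keep. This reaction's own sum, 13.8 kcal/mol, misses the computed 13.9 kcal/mol by 0.1 kcal/mol: inside the margin.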